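`C[Si](C)(C)[C:3](=[CH2:2])[CH-:1][N+:9]#[C:5]C>>C[Si](C)(C)[C:3]1=[CH:1][N:9]=[C:5](C)[CH2:2]1`

`C[C:5]#[N+:9][CH-:1][C:3](Cl)=[CH2:2]>>C[C:5]1=[N:9][CH:1]=[C:3](Cl)[CH2:2]1`

The two reactions drawn here belong to one class: read from left to right, each is a 1,5-electrocyclisation of a C-vinyl nitrile ylide.

The single change between the two structures is the group on C3: a trimethylsilyl group in the trimethylsilyl member, a chlorine atom in the chloro member. Everything else is drawn alike. Each reactant is an open chain of five atoms, C2, C3, C1, N9, C5, with a methyl group on C5. C5 is triple-bonded to N9, which carries the formal positive charge; N9 is bonded to C1, which carries the formal negative charge; C1 is bonded to C3; and C3 is double-bonded to the methylene end, C2. In both members the two ends of the chain join: C5-C2 forms, and no bond breaks. C3-C2 drops to a single bond, C1-C3 rises to a double bond, and C5-N9 goes from triple to double. The formal charges are gone from the products. The changed group sits on C3, an atom next to C2, which takes the new bond; C3 itself gains no new neighbour. Each product is a neutral five-membered ring of four carbons and one nitrogen, with the group still on C3, the methyl group still on C5, and C2 as the ring's methylene between them.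

Gaps of 1.0 kcal/mol or less are left uncalled; the kind of energy and the level stay the same throughout: electronic energy, at B3LYP-D3(BJ)/def2-SVP; no structure is optimised anew in the solvent model: the geometries are the gas-phase ones; either member's barrier starts from the reactant at its lowest located minimum.

For the trimethylsilyl member the barrier in the gas phase is 13.4 kcal/mol, for the chloro member it is 14.2 kcal/mol; the gap, 0.8 kcal/mol, is too close to call.

In a conductor-like polarizable continuum model of acetonitrile the barrier is 12.6 kcal/mol for the trimethylsilyl member and 13.9 kcal/mol for the chloro member; between the two lies a gap of 1.3 kcal/mol, the trimethylsilyl member being the lower.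

From the gas phase to the conductor-like model of acetonitrile the trimethylsilyl member's barrier moves by -0.8 kcal/mol and the chloro member's by -0.3 kcal/mol; the chloro member's barrier less the trimethylsilyl member's makes a gap of +0.8 kcal/mol before the change and of +1.3 kcal/mol after, a move of 0.5 kcal/mol.

For the 112 pairs counted in this class, which 98 reactions make up, a single barrier moves by a median of 0.3 kcal/mol, the gap of a pair by a median of 0.3 kcal/mol, signs left aside; eight of ten gaps keep within 0.5 kcal/mol; among the 57 pairs with a called gap in the gas phase the order is the same in the conductor-like model of acetonitrile for 48, the other way round for none and too close to call for 9; this pair is among those counted.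

Where a further pair of the class comes in, the gap in the gas phase carries over to the conductor-like model of acetonitrile as it is, within 0.5 kcal/mol in eight cases of ten; a single barrier moves no further here than a gap: 0.3 kcal/mol in the median against 0.3 kcal/mol; what is counted is how the change of medium carries through a pair, not the error of the continuum model.

The gap of this pair moves by 0.5 kcal/mol, which lies within the 0.5 kcal/mol of eight in ten; in the gas phase the two are too close to call; in the conductor-like model of acetonitrile the trimethylsilyl member has the lower barrier.

How often such an estimate holds was counted on some computed cases of the class; for further cases it may hold less often.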